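Both sides of this step carry the same atoms, joined by the same bonds in the same order, and only the arrangement in space is at stake. We put the molecule on the board: `n1cccc[c:3]1[N:4]([CH2:1]c1ccccc1)[C:5]([c:2]1noc(C2CC2)c1)=[O:6]`. At the centre sits the amide nitrogen N4, which holds a benzyl group through its methylene carbon C1 and a pyridine ring through C3, where the ring nitrogen is a direct neighbour of C3. The carbonyl carbon C5 holds O6 and an isoxazole ring through C2; here too a ring nitrogen adjoins the attachment point, and a cyclopropyl group sits at the far side of that ring, beside the ring oxygen. The motion is a rotation around the carbon-nitrogen bond in an N-aryl amide. Each end of the axis C5-N4 carries a pair of substituents: O6 and C2 on the carbon end, C1 and C3 on the nitrogen end. Behind both geometries and energies stands OrbMol v2 (a neural network potential). The board leaves several questions open. Which substituent on N4 faces O6 at each end of the step, and which way do the pair lean at the top? Does the axis stretch once the turn is under way? Does N4 stay planar or fold into a pyramid? Do the rings attached at either end of the axis stay still, or do they turn along with it? What does the climb cost, and how do the two ends compare in energy?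

We begin with the substituents on N4. C1 and C3 trade places: C1 is on the side of O6 at the outset, C3 at the finish. The torsion O6-C5-N4-C1 goes from about 5° at the outset to 82° at the top and to about -160° at the finish. At the outset the torsion O6-C5-N4-C3 is about -165°, at the top -84°, at the finish about 5°. At the top both groups on N4 lean toward O6, one on each face of the carbonyl plane. Now we read the bonds at the axis and around it. At the outset C5-N4 is 1.37 Å, at the top 1.43 Å, at the finish 1.37 Å. At the outset C5-O6 is 1.21 Å, at the top 1.20 Å, at the finish 1.22 Å. C5-C2 runs from 1.50 Å through 1.49 Å at the top to 1.50 Å. We check the geometry at the nitrogen next. The total of the bond angles around N4 reads about 360° at the top, against 359° at the outset and 359° at the finish. The rings come last in the shape story. A turn about C5-C2 comes with the motion, and N4-C3 turns as well on the way. OrbMol v2 approximates ωB97M-V in def2-TZVPD. With the shapes on the board, we turn to the energies. The measure is gas-phase electronic energy, from the first minimum, unless said otherwise. The turn takes a climb of 13.9 kcal/mol in electronic energy to the saddle point, and we write beside it 13.7 kcal/mol as the free energy of activation at 298 K and one atmosphere (low modes after Grimme). A single initial conformer lies behind the barrier. We close the ledger with the two ends of the step. The end lies at 0.0 kcal/mol in electronic energy against the start, which counts as level. The free energy of the step at 298 K comes to 0.8 kcal/mol. Just one of the two ways over the top was calculated.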